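The forecaster could see the drawn structures, the list of bonds that change, and the method to be used. It could see no energy, no distance and no bond order. The reactants are the acid `CC(N)(C#N)[C:3](O)=[O:7]` and dihydrogen, `[H][H]`; the product is the single molecule `CC(N)(C#N)[CH:3](O)[OH:7]`. Read off the drawings, C3-Ha forms, O7-Hb forms and Hb-Ha breaks, while C3-O7 drops to a single bond. The four reacting atoms make a ring of four at the saddle point.

The forecaster reasoned that such an addition should be very demanding, because dihydrogen is strongly bound and nonpolar. It reasoned that the carbonyl double bond would have to be largely given up before either new bond could repay the cost. The forecaster pictured the four atoms forced into a tight arrangement with poor overlap. The forecaster thought the hydroxyl group on C3 would feed electron density into the carbonyl and make C3 a weaker acceptor of hydride, which should push the barrier up. The forecaster judged that the cyano group on the neighbouring carbon would partly restore the pull at C3. The forecaster concluded that the barrier should sit in the upper part of what carbonyl hydrogenations cost.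

On geometry, the forecaster expected the oxygen to capture the proton-like hydrogen first, so that O7-Hb should be fairly short. It expected C3-Ha to be longer and less developed. The forecaster argued that the old bond would be substantially broken and the new ones roughly half made, so that the transition state should be central.

Now the calculation, geometry before energy. The saddle point shows lengths of 1.55 Å for C3-Ha and 1.30 Å for O7-Hb and 1.04 Å for Hb-Ha at the transition state. For what comes next, the bond orders are of Wiberg's kind, in the IAO basis and the charges are IAO charges, at B3LYP-D3(BJ)/def2-SVP on the data set's geometries. At the four-membered ring the calculation gives a bond order of 0.34 for C3-Ha at the transition state, a bond order of 0.28 for O7-Hb and a bond order of 0.30 for Hb-Ha. The carbonyl bond is given a bond order of 1.18 for C3-O7. On how far each bond has changed: C3-Ha stands at 37% of its change in bond order, and O7-Hb stands at 33% of its change in bond order. By bond order, the guess that C3-Ha would be less developed than O7-Hb does not hold. For the bond of dihydrogen, Hb-Ha stands at 70% of its change in bond order. Over the set, the three forming and breaking bonds have made 47% of their change in bond order on average. The two hydrogens carry different charges: the calculation gives Ha with a charge of -0.15 e and Hb with a charge of 0.31 e.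

The question of height needs a convention: what follows is electronic energy at B3LYP-D3/TZVP in the gas phase wherever nothing else is named, with each barrier counted from the separate reactants, each as the data set optimised it on its own. The saddle point and the energies, at B3LYP-D3/TZVP, come from the RGD1 data set, which assigned the saddle point to this reaction with a trained classifier and reports no path followed from it at a DFT level; ours, on the data set's geometries, are the bond orders and charges, at B3LYP-D3(BJ)/def2-SVP. For the addition the calculation gives a 68.0 kcal/mol barrier in electronic energy at B3LYP-D3/TZVP in the gas phase (above the separate reactants, each as the data set optimised it on its own). Between the two sides it gives a reaction energy of -11.6 kcal/mol in electronic energy at B3LYP-D3/TZVP in the gas phase (between the molecules of the two sides, each as the data set optimised it on its own). For the way back, with dihydrogen split off again from the diol, it gives a reverse barrier of 79.6 kcal/mol in electronic energy at B3LYP-D3/TZVP in the gas phase (above the product as the data set optimised it on its own).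

That leaves the verdicts, item by item. On the barrier: the blind forecast of 78.0 kcal/mol for the barrier in electronic energy at B3LYP-D3/TZVP in the gas phase (above the separate reactants, each as the data set optimised it on its own) was 10.0 kcal/mol too high. On the bond from carbon to hydrogen: the blind forecast of 1.50 Å for C3-Ha at the transition state was 0.05 Å too short, which counts as a hit. On the bond from oxygen to hydrogen: the forecast of 1.25 Å for O7-Hb was 0.05 Å too short, which counts as a hit. On the character of the saddle point: the blind forecast that the transition state would be central holds: the saddle point is central.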